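A: Begin with the groups flanking the moving bond in `C[c:8]1n[nH:12][c:7](-[c:4]2[cH:1]c(Cl)c(O)c[c:9]2[OH:11])[c:3]1-[c:2]1cccc[cH:6]1`, molecule A, where a benzene ring meets a pyrazole ring. Next to the axis of molecule A, C9 bears a hydroxy group, C1 bears a hydrogen, C3 bears an aryl ring and N12 bears a hydrogen.

B: Beside it stands `O=C1C[C@@H](c2cc[c:13](O)[c:20](-[c:18]3[c:14]([OH:17])ccc([C@@H]4CC(=O)c5c(O)cc(O)cc5O4)[cH:19]3)[cH:15]2)Oc2cc(O)cc(O)c21`, molecule B, in which a pair of benzene rings is joined directly and each ring also carries a chromanone unit. Around C18-C20 of molecule B, C14 bears a hydroxy group, C19 bears a hydrogen, C13 bears a hydroxy group and C15 bears a hydrogen.

A: What is alike is the benzene ring at one end of each axis, with a hydroxy group on one flank and a hydrogen on the other. What differs is the far end: a pyrazole carbon in molecule A, a second benzene carbon in molecule B.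

B: Away from the axis, molecule A also has a methyl group on C8, and its benzene ring holds a chlorine atom and a further hydroxy group. In each the step is the passage of two joined aromatic rings through a common plane.

A: What supplied the numbers?

B: The origin of both geometries and energies is OrbMol v2, a neural network potential.

A: Follow the first drawing through the turn. At the saddle point C9 of molecule A faces N12 and C1 faces C3. At the transition state the twist of one ring against the other of molecule A comes to 0°; it is about 30° at the start and about 30° at the end.

B: The torsion C9-C4-C7-C3 of molecule A is 180° at the saddle point. At the transition state, where C9 of molecule A meets N12, O11···H12 is down to 2.02 Å. Where C1 of molecule A passes C3, the nearest approach is H1···C2 at 2.37 Å.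

A: C4-C7 of molecule A keeps the value 1.47 Å from start to end. At the start the angle C9-C4-C7 of molecule A is 123°, at the transition state 124°, at the end 123°. The group joined through C3-C2 of molecule A turns as well. That group is a plain benzene ring.

B: Now the second drawing. Going through the plane brings C14 of molecule B past C15 and C19 past C13. The twist of one ring against the other of molecule B is about 55° at the start, 0° at the saddle point and about 55° at the end. Where C14 of molecule B passes C15, the nearest approach is O17···H15 at 1.95 Å.

A: And the energies?

B: Numbers mean gas-phase electronic energy, counted from the starting minimum.

A: The calculation shows a saddle point 1.1 kcal/mol above the start for molecule A and a barrier of 7.7 kcal/mol for molecule B.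

B: Each barrier comes from one starting conformer only.

A: End minus start of molecule A comes to 0.0 kcal/mol, and the two count as level. The end of molecule B lies at 0.5 kcal/mol against the start, which counts as level.

B: Now set the pair side by side.

A: From molecule A to molecule B the barrier goes up by 6.6 kcal/mol.

B: Does that gap belong to the axis alone?

A: These are different molecules, so a gap in barrier need not come from the axis alone.

B: How far did the search go?

A: Each molecule has a single located saddle point here, and more may exist.

B: And what stands behind the energies?

A: The potential was trained to match ωB97M-V with def2-TZVPD.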